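`C[CH:1](C)[CH2:4][CH2:6][OH:5]`

Notes to self on this step; start with the groups in the drawing. C1 carries two methyl groups and one hydrogen, H1, which makes it a tertiary carbon. Its neighbour C4 is a methylene, and C4 is joined to a second methylene, C6. C6 carries the hydroxyl group, O5 with its hydrogen H5. So the molecule is a primary alcohol with a branch at the far end of its chain, and the two reacting hydrogens sit at opposite ends of that chain, one on C1 and one on O5.

The reaction as drawn: `C[CH:1](C)[CH2:4][CH2:6][OH:5]>>C[C:1](C)=[CH2:4].[O:5]=[CH2:6].[H][H]`. One reactant gives three products: the alkene `[CH2:4]=[C:1](C)C`, the carbonyl compound `[CH2:6]=[O:5]` and a hydrogen molecule, `[H][H]`. Three bonds break: C1-H1, C4-C6 and O5-H5. One forms: H1-H5. C1-C4 rises to a double bond, and C6-O5 rises to a double bond. At the transition state the reacting atoms form a ring of six atoms: H1, C1, C4, C6, O5, H5.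

What would one guess from the structures alone? The forecaster reasoned that the two methyl groups on C1 would make C1-H1 a weaker bond to break and would help the developing alkene. It reasoned that the oxygen lone pairs would push electron density toward C6 and help the carbonyl form. The forecaster argued that three sigma bonds breaking in one cyclic motion would still demand a great deal of energy. It reasoned that the gain would be only a hydrogen molecule and two pi bonds, mistakenly taking the hydrogen molecule to be rather weak when its bond is in fact a strong one. The forecaster judged that this balance would fix a figure for the barrier and make the reaction strongly endothermic.

The forecaster pictured a hydride-like H1 meeting a proton-like H5 across the ring. It reasoned that H5 could not bond to H1 without leaving O5. The forecaster concluded that H1-H5 and O5-H5 should change in step. It expected the strong endothermicity to make the transition state resemble the products and lie late along the path. It expected a single transition state and no intermediate, which would mean a path in one stage.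

Now the path itself. A note to self on conventions: unless something else is named, an energy here is an electronic energy at B3LYP-D3(BJ)/def2-SVP in the gas phase, and a barrier is counted from the minimum at the reactant end of the path. By bond order is meant the Wiberg bond order in the IAO basis. Four bonds are the ones to watch from here on: H1-H5, which forms, and the three that break, C1-H1, C4-C6 and O5-H5. Look at the gap between H1 and H5, and at the distance across C4-C6, near the start of the stretch. 3% into the stretch of the path in which the bonds change, the electronic energy at B3LYP-D3(BJ)/def2-SVP in the gas phase stands at 32.2 kcal/mol above the minimum at the reactant end of the path; H1-H5 is 1.46 Å long (bond order 0.03), C1-H1 is 1.11 Å long (0.89), C4-C6 is 1.91 Å long (0.91), O5-H5 is 0.98 Å long (0.83).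

Where does the transition state lie? The transition state comes at 53% of the stretch of the path in which the bonds change. The thing to look at there is the pair H1 and H5 again, and then what is left on the three breaking bonds. 53% into the stretch of the path in which the bonds change, the electronic energy at B3LYP-D3(BJ)/def2-SVP in the gas phase stands at 80.2 kcal/mol above the minimum at the reactant end of the path; H1-H5 is 0.88 Å long (bond order 0.61), C1-H1 is 1.66 Å long (0.25), C4-C6 is 2.16 Å long (0.41), O5-H5 is 1.41 Å long (0.28). At 53% of that stretch the path is not yet at its end: the energy there lies 34.7 kcal/mol above the minimum at the product end of the path. The step as a whole carries a 45.5 kcal/mol reaction energy in electronic energy between the minima at the two ends of the path at B3LYP-D3(BJ)/def2-SVP in the gas phase.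

How high is the transition state? The calculation gives a barrier in electronic energy above the minimum at the reactant end of the path at B3LYP-D3(BJ)/def2-SVP in the gas phase that comes to 80.2 kcal/mol. Right beside it stands a barrier in electronic energy above the minimum at the reactant end of the path at ωB97M-V/def2-TZVP//B3LYP-D3(BJ)/def2-SVP in the gas phase that comes to 88.9 kcal/mol. The blind forecast of 70.0 kcal/mol for the barrier in electronic energy above the minimum at the reactant end of the path at B3LYP-D3(BJ)/def2-SVP in the gas phase lies 10.2 kcal/mol under the calculated value. For where the saddle point sits on the path, the blind forecast that the transition state would be late holds: judged by how far the bond changes have come, the transition state is late.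

Do the bonds change together or one after the other? Take the two breaking bonds that hold the hydrogens, C1-H1 and O5-H5. Along the path C1-H1 and O5-H5 change together. In numbers, C1-H1 reaches half of its change at 41% of the stretch of the path in which the bonds change, and O5-H5 reaches half of its change at 43% of that stretch. And at the saddle point itself? At the transition state, C1-H1 and O5-H5 are about equally far along. The other pair to check is H1-H5 and C4-C6. Here H1-H5 reaches half of its change at 47% of the stretch of the path in which the bonds change, and C4-C6 reaches half of its change at 46% of that stretch. H1-H5 and C4-C6 are about equally far along at the transition state. On H1-H5 beside O5-H5, the blind forecast that the two bonds would change together along the path is left without a verdict here. The forecast that the path would run in one stage holds: the path has a single stage.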